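The forecaster could see the structures of this step, the bonds that change, the level and the medium; it could see no number of the calculation. The reaction as drawn is `C[S-:5].C[CH:1](C)[N+:3](C)(C)C>>C[S:5][CH:1](C)C.C[N:3](C)C`.

As drawn, from left to right, this step is a bimolecular nucleophilic substitution at an onium salt by an anion.

Partner A is `C[S-:5]`, which bears S5, and partner B is `C[CH:1](C)[N+:3](C)(C)C`, which bears C1 and N3. S5 bears the negative charge and one methyl group. C1 bears two methyl groups, one hydrogen and N3. N3 bears the positive charge, three methyl groups and C1. The new bond S5-C1 forms and C1-N3 breaks. The neutral amine that leaves carries N3 and its three methyl groups.

How high should the barrier be? The forecaster pictured the sulfur coming in at C1 from the side opposite N3. It reasoned that this approach would have to squeeze past the two methyl groups on C1 and the three on N3, which would raise the barrier, but it was mistaken about those on N3, which lie on the far side of C1, out of the sulfur's way. The forecaster judged the neutral amine a fair leaving group and no better. The forecaster thought that the soft, polarizable sulfur anion would be a good nucleophile for carbon, and that this would help. The forecaster argued that the pairing of cation and anion would stabilise the complex, and that the barrier counted from it would be raised. The forecaster concluded that these pulls would settle on one figure for the barrier.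

How long should the two changing bonds be at the transition state? The forecaster reasoned that S5-C1 would be long there, with sulfur taken as a large atom. It expected C1-N3 to be stretched beyond its normal length. It guessed a figure for each.

And where on the path should the transition state stand? The forecaster reasoned that a strong nucleophile, a leaving group of moderate quality and an exergonic step would put it in the central region, neither clearly early nor clearly late.

Now the calculation, and the frontier orbitals of the two partners open it. Which pairing of occupied and empty levels lies closer? One pairing has the HOMO of partner A at -4.9 eV at B3LYP-D3(BJ)/ma-def2-SVP (with p functions on hydrogen) and the LUMO of partner B at 0.0 eV at B3LYP-D3(BJ)/ma-def2-SVP (with p functions on hydrogen). The other pairing has the HOMO of partner B at -9.9 eV at B3LYP-D3(BJ)/ma-def2-SVP (with p functions on hydrogen) and the LUMO of partner A at 0.6 eV at B3LYP-D3(BJ)/ma-def2-SVP (with p functions on hydrogen). The gap from the HOMO of partner B to the LUMO of partner A at B3LYP-D3(BJ)/ma-def2-SVP (with p functions on hydrogen), 10.5 eV, is larger than the gap from the HOMO of partner A to the LUMO of partner B at B3LYP-D3(BJ)/ma-def2-SVP (with p functions on hydrogen), 4.9 eV.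

How high is the barrier, then? What follows is free energy (harmonic, 1 M) at PBE0-D3(BJ)/def2-TZVP on geometries from B3LYP-D3(BJ)/ma-def2-SVP (with p functions on hydrogen) in a conductor-like polarizable continuum model of acetonitrile, with each barrier counted from the complex of the two partners, wherever nothing else is named; the geometries were optimised in that medium too. The calculation gives a 25.8 kcal/mol barrier at PBE0-D3(BJ)/def2-TZVP//B3LYP-D3(BJ)/ma-def2-SVP (with p functions on hydrogen) in a conductor-like polarizable continuum model of acetonitrile, in free energy (harmonic, 1 M), above the complex of the two partners. The blind forecast of 22.0 kcal/mol for the barrier in free energy (harmonic, 1 M) above the complex of the two partners at PBE0-D3(BJ)/def2-TZVP//B3LYP-D3(BJ)/ma-def2-SVP (with p functions on hydrogen) in a conductor-like polarizable continuum model of acetonitrile was 3.8 kcal/mol too low. The step as a whole comes with a reaction energy of -18.9 kcal/mol at PBE0-D3(BJ)/def2-TZVP//B3LYP-D3(BJ)/ma-def2-SVP (with p functions on hydrogen) in a conductor-like polarizable continuum model of acetonitrile, in free energy (harmonic, 1 M), between the minima at the two ends of the path.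

What do the two bonds measure? Take the forming bond. Its final value is S5-C1 at 1.85 Å at the product end of the path. The calculation places S5-C1 at 2.67 Å at the transition state. The forecast of 2.45 Å for S5-C1 was 0.22 Å too short.

The breaking bond comes next. Its starting value is C1-N3 at 1.55 Å at the reactant end of the path. The optimised structure of the saddle point has C1-N3 at 2.19 Å at the transition state. The forecast of 2.15 Å for C1-N3 was 0.04 Å too short, which counts as a hit.

The bond orders are of Wiberg's kind, in the IAO basis and the charges are IAO charges, at B3LYP-D3(BJ)/ma-def2-SVP (with p functions on hydrogen). What has happened to the charge by the saddle point? Partner A has given up 0.30 e of charge at the transition state, and partner B has taken up 0.30 e of charge at the transition state. Atom by atom, the three reacting centres carry -0.87 e on S5 at the reactant end of the path, 0.01 e on C1 and 0.07 e on N3. The same atoms then carry -0.62 e on S5 at the transition state, 0.08 e on C1 and -0.11 e on N3.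

The last question is the look of the saddle point itself. The structure has S5-C1 with a bond order of 0.35 and C1-N3 with a bond order of 0.36. S5-C1 stands at 35% of its change in bond order, and C1-N3 stands at 60% of its change in bond order. C1-N3 is further along than S5-C1 at the transition state. The two forming and breaking bonds have made 47% of their change in bond order on average at the transition state. Along the path the bonds change in one stage. The blind forecast that the transition state would be central holds: the transition state is central.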